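Two aldehydes meet one amine-borane, `[BH3-:9][NH2+:4]C1CC1`. Boron B9 carries the hydrogen H9, and nitrogen N4 carries the hydrogen H4 beside its cyclopropyl ring. One aldehyde is `[O:8]=[CH:3]C(F)F`, whose carbonyl carbon C3 bears a difluoromethyl group. The other is `N#Cc1cccc([CH:3]=[O:8])c1`, whose C3 bears a 3-cyanophenyl group. The reaction, drawn for the first aldehyde, is `C1CC1[NH2+:4][BH3-:9].FC(F)[CH:3]=[O:8]>>C1CC1[NH:4][BH2:9].FC(F)[CH2:3][OH:8]`. H9-C3 and H4-O8 form, while B9-H9 and H4-N4 break. The one change sits on C3, an atom that gains a bond.

What should that change do? The forecaster reasoned that the two fluorines would pull strongly on C3 and make it more electrophilic. The forecaster expected the ring of the 3-cyanophenyl member to lose conjugation as C3 turned tetrahedral. The cyano group in the meta position was thought to help C3 only inductively. The forecaster judged hydride delivery to C3 to be the part that would govern the barrier. The forecaster expected the difluoromethyl member to have the lower barrier by a clear margin.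

The setting, unless another is named: electronic energy, ωB97M-V/def2-TZVP//B3LYP-D3(BJ)/def2-SVP, the gas phase, with a barrier measured from the separated molecules. Concerning the direction, the blind forecast that the difluoromethyl member would have the lower barrier holds: the barrier in electronic energy above the separated molecules at ωB97M-V/def2-TZVP//B3LYP-D3(BJ)/def2-SVP in the gas phase for the difluoromethyl member, -1.7 kcal/mol, is lower than that for the 3-cyanophenyl member, 4.3 kcal/mol. The blind forecast of 4.0 kcal/mol for the gap by which the difluoromethyl member would lie below the other, both barriers taken in electronic energy above the separated molecules at ωB97M-V/def2-TZVP//B3LYP-D3(BJ)/def2-SVP in the gas phase, came out 2.0 kcal/mol too small, which counts as a hit. In the calculation, the barrier in electronic energy above the separated molecules at ωB97M-V/def2-TZVP//B3LYP-D3(BJ)/def2-SVP in the gas phase of the difluoromethyl member lies 6.0 kcal/mol below that of the 3-cyanophenyl member.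

What do the two transition states look like, bond by bond? The group stands on C3, and H9-C3 is the new bond there. In the optimised structures, H9-C3 at the transition state of the 3-cyanophenyl member, 1.39 Å, is shorter than that bond at the transition state of the difluoromethyl member, 1.51 Å. The hydrogen of that bond comes from boron. At the boron end, B9-H9 at the transition state of the 3-cyanophenyl member, 1.38 Å, is longer than that bond at the transition state of the difluoromethyl member, 1.32 Å. The second hydrogen travels from N4 to O8. At the oxygen, H4-O8 at the transition state of the difluoromethyl member, 1.57 Å, is longer than that bond at the transition state of the 3-cyanophenyl member, 1.39 Å. At the nitrogen, H4-N4 at the transition state of the 3-cyanophenyl member, 1.14 Å, is longer than that bond at the transition state of the difluoromethyl member, 1.07 Å.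

How do these lengths translate into progress? By bond order is meant the Wiberg bond order in the IAO basis, at B3LYP-D3(BJ)/def2-SVP. Read that way, the mean share of their change in bond order that the four forming and breaking bonds have made at the transition state of the 3-cyanophenyl member, 37%, is larger than that at the transition state of the difluoromethyl member, 24%. As for the place on the path, the transition state is early in both members. Bond by bond, at the transition state of the difluoromethyl member, B9-H9 and H9-C3 are about equally far along, and at the transition state of the difluoromethyl member, H4-O8 and H4-N4 are about equally far along. Turning to the 3-cyanophenyl member, at the transition state of the 3-cyanophenyl member, B9-H9 and H9-C3 are about equally far along, and H4-O8 and H4-N4 are about equally far along at the transition state of the 3-cyanophenyl member.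

How evenly do the four bonds change? Computed across the pair, the synchronicity at the transition state of the difluoromethyl member, 0.75, is smaller than that at the transition state of the 3-cyanophenyl member, 0.82.

Where does each reaction end? Both give `BNC1CC1` and an alcohol, `[OH:8][CH2:3]C(F)F` or `N#Cc1cccc([CH2:3][OH:8])c1`. C3-O8 drops to a single bond. For these two ends, the reaction energy in electronic energy between the separate, relaxed molecules of the two sides at ωB97M-V/def2-TZVP//B3LYP-D3(BJ)/def2-SVP in the gas phase for the difluoromethyl member, -30.8 kcal/mol, is lower than that for the 3-cyanophenyl member, -20.8 kcal/mol. With the method behind the geometries, the barrier in electronic energy above the separated molecules at B3LYP-D3(BJ)/def2-SVP in the gas phase for the difluoromethyl member, -9.7 kcal/mol, is lower than that for the 3-cyanophenyl member, -1.3 kcal/mol.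

Does the H4-N4 distance at the transition state go along with the barrier in this pair?

In this pair the lower barrier in electronic energy above the separated molecules at ωB97M-V/def2-TZVP//B3LYP-D3(BJ)/def2-SVP in the gas phase goes with the shorter H4-N4 distance at the transition state.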